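`COC(=O)c1ccc([C@H:6]([C:3]#[CH:1])[O:4][CH:5]=[CH2:2])cc1`

C6 of the reactant, `[CH:1]#[C:3][C@H:6]([O:4][CH:5]=[CH2:2])c1ccc(C(=O)OC)cc1`, bears a hydrogen, the aryl ring with its methyl ester group, the ethynyl group made of C3 and the terminal C1, and O4. The ester group stands on the ring and is bonded directly to none of the reacting atoms. O4 in turn carries a vinyl group, whose inner carbon C5 bears one hydrogen and whose outer carbon C2 is a methylene end. C1, at the tip of the alkyne, carries a single hydrogen.

The drawn structures ask for one new bond and the loss of one old one: C2-C1 forms and O4-C6 breaks. C5-O4 rises to a double bond in the aldehyde, and C2-C5 drops to a single bond. C6-C3 rises to a double bond, and C3-C1, drawn triple in the reactant, is drawn double in the allene of `COC(=O)c1ccc([CH:6]=[C:3]=[CH:1][CH2:2][CH:5]=[O:4])cc1`. That allene keeps the aryl ring on C6, and the aldehyde carbon C5 is joined through C2 to C1. At the transition state the reacting atoms form a ring of six atoms.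

The step drawn here, read from left to right, is a propargyl Claisen-type [3,3]-sigmatropic rearrangement to an allene.

When the progress of a bond is weighed in this discussion, by bond order is meant the Wiberg bond order in the IAO basis.

From the structures one would expect a single pericyclic transition state with no intermediate, and the path should run in one continuous stage. The forecaster reasoned that the aryl ring on C6 would loosen the bond to O4, since partial positive charge at C6 should spread into the ring. The forecaster thought that C1 would resist, since bending a linear alkyne carbon toward the allene geometry should be costly. It concluded that O4-C6 should change before C2-C1 along the path. The forecaster argued that the new carbonyl of the aldehyde would offer a strong driving force. The forecaster judged that distorting the alkyne and breaking a bond to a stabilised benzylic centre would roughly balance that force. The forecaster inferred a figure for the barrier from that balance. The forecaster pictured the forming bond lagging and the breaking bond extended, and it concluded that the transition state would be central.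

Now the path itself, taken from the reactant end to the product end. In what follows, energies are given in electronic energy at B3LYP-D3(BJ)/def2-SVP in the gas phase, unless something else is named, and a barrier is counted from the minimum at the reactant end of the path.

Along the climb, the pair to watch is C2-C1 and O4-C6, the one being made and the other being lost. Two things can be read for each at any point: its length and its bond order. 25% into the stretch of the path in which the bonds change, the electronic energy at B3LYP-D3(BJ)/def2-SVP in the gas phase stands at 20.3 kcal/mol above the minimum at the reactant end of the path; C2-C1 is 2.56 Å long (bond order 0.11), O4-C6 is 1.71 Å long (0.64).

The next question is where the top of the climb lies. The transition state lies at 39% of the stretch of the path in which the bonds change. How high is that top? The climb comes to a barrier of 22.9 kcal/mol in electronic energy above the minimum at the reactant end of the path at B3LYP-D3(BJ)/def2-SVP in the gas phase. Beside it stands a barrier of 29.6 kcal/mol in electronic energy above the minimum at the reactant end of the path at ωB97M-V/def2-TZVP//B3LYP-D3(BJ)/def2-SVP in the gas phase. On the height of the climb, the blind forecast of 27.0 kcal/mol for the barrier in electronic energy above the minimum at the reactant end of the path at B3LYP-D3(BJ)/def2-SVP in the gas phase lies 4.1 kcal/mol over the calculated value. The blind forecast that the transition state would be central does not hold: judged by how far the bond changes have come, the transition state is early.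

At this saddle point the two bonds can be set side by side: O4-C6 is further along than C2-C1 at the transition state. Do the two bonds change together or one after the other? O4-C6 is half changed at 37% of the stretch of the path in which the bonds change, and C2-C1 is half changed at 60% of that stretch. Turning to the sequence, the blind forecast that O4-C6 would change before C2-C1 along the path holds: along the path O4-C6 changes before C2-C1. For the shape of the whole change, the forecast that the path would run in one stage holds: along the path the bonds change in one stage.

Past the saddle point the same two bonds remain the ones to read, now near the close of the stretch in which they change. 96% into the stretch of the path in which the bonds change, the electronic energy at B3LYP-D3(BJ)/def2-SVP in the gas phase stands at 11.9 kcal/mol below the minimum at the reactant end of the path; C2-C1 is 1.63 Å long (bond order 0.91), O4-C6 is 2.36 Å long (0.04). At 96% of that stretch the path is not yet at its end: the energy there lies 17.5 kcal/mol above the minimum at the product end of the path. The step comes with a -29.4 kcal/mol reaction energy in electronic energy between the minima at the two ends of the path at B3LYP-D3(BJ)/def2-SVP in the gas phase.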